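Question: which bonds change in `CCO[C:6]1=[CH:9][CH:8]=[CH:3][C@@:1]1(C)[C:5](=O)OC>>CCO[C:6]1=[C:1](C)[C@H:3]([C:5](=O)OC)[CH:8]=[CH:9]1`, and what barrier does that change carry?

The bond to be made is C5-C3 and the bond to be broken is C5-C1. As drawn, from left to right, this step is a [1,5]-sigmatropic shift of an acyl group around a cyclopentadiene ring.

The reactant has a five-membered carbon ring, made up of C1, C3, C8, C9 and C6. C1 is the one saturated ring carbon. Besides its two ring neighbours, C3 and C6, it bears a methyl group and the methyl ester group, attached through the ester carbon C5. These four substituents are all different, and C1 is drawn as a stereocentre. The ring holds two double bonds, one between C6 and C9 and one between C3 and C8, and the single bond C8-C9 links them. C6 carries an ethoxy group through its oxygen, while C3, C8 and C9 each carry one hydrogen.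

C3 is a ring neighbour of C1, which places the new attachment of C5 on the adjacent ring carbon. The ester group stays intact, with its carbonyl and methoxy parts the same on both sides, and the change lies in the ring atom that holds it. Four ring bonds change their order as drawn: C1-C6 rises to a double bond, C8-C9 rises to a double bond, C3-C8 drops to a single bond, and C9-C6 drops to a single bond. The methyl group stays on C1 and the ethoxy group stays on C6.

The product `CCO[C:6]1=[C:1](C)[C@H:3]([C:5](=O)OC)[CH:8]=[CH:9]1` has the same five ring atoms, and its new saturated ring carbon is C3, which bears the ester group and one hydrogen and is now the drawn stereocentre. C1 now bears the methyl group as its one substituent.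

Counted from the reactant at its lowest located minimum; in this class one molecule passes through the saddle point; all at B3LYP-D3(BJ)/def2-SVP, geometries and harmonic frequencies too, as an ideal gas at 298.15 K and 1 atm. Added here are the changes in zero-point energy and thermal enthalpy and the entropy term, which is minus the temperature times the change in entropy. 30.0 kcal/mol in electronic energy, 29.4 kcal/mol in free energy: a correction of -0.6 kcal/mol. Four in five of 145 counted reactions of the class show a correction from -1.4 kcal/mol to +0.1 kcal/mol, median -0.6 kcal/mol; here it lies inside that range. A margin of 0.8 kcal/mol around the electronic barrier less 0.6 kcal/mol took in at least four in five of these reactions: keep it for a further reaction. Here: 30.0 kcal/mol less 0.6 kcal/mol leaves 29.4 kcal/mol, against 29.4 kcal/mol computed: 0.0 kcal/mol apart, inside the margin.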